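In the reactant `C=[C:8]([C:1](C)=O)[C:3](C)(C)[OH:9]`, a ketone and a tertiary alcohol in one molecule, the alkene carbon C8 carries a terminal methylene group by a double bond and two carbon substituents: the carbonyl carbon C1 of an acetyl group, which also bears a methyl group and the carbonyl oxygen, and the carbinol carbon C3, which bears two methyl groups and the hydroxyl oxygen O9. The step as drawn is `C=[C:8]([C:1](C)=O)[C:3](C)(C)[OH:9]>>C=[C:8]=[C:3](C)C.C[C:1](=O)[OH:9]`. The class of this step gathers steps that start from one molecule, drawn from two public data sets and recomputed at one level, in each of which, as here, a carbon-oxygen bond forms, a carbon-carbon bond breaks, a carbon-oxygen bond breaks and a carbon-carbon single bond becomes a double bond. For the class it counts which bonds change and which of them share an atom, nothing else in the molecule; no member has more than 10 non-hydrogen atoms. In the reactant, O9 and C1 are linked through C3 and C8. The new C1-O9 bond joins the two ends of that chain. C1-C8 breaks, which detaches the acetyl carbon from the alkene carbon, and C3-O9 breaks, which takes the hydroxyl oxygen off C3. C3-C8 rises to a double bond. At the saddle point the reacting atoms C1, O9, C3 and C8 form a ring of four atoms. One molecule gives two. In the allene `C=[C:8]=[C:3](C)C`, C8 now bears two double bonds, one to the methylene carbon and one to C3, and C3 has that double bond in place of the oxygen. In acetic acid `C[C:1](=O)[OH:9]`, C1 now bears O9 as its hydroxyl oxygen in place of C8. One level throughout, B3LYP-D3(BJ)/def2-SVP, gas phase, geometries and harmonic frequencies included; in this class one molecule passes through the saddle point; each barrier is taken from the minimum at the reactant end of the path. Zero-point energy is what a molecule's vibrations keep at absolute zero; a barrier takes in its change from starting point to saddle point. This step's barrier goes from 64.2 kcal/mol in electronic energy to 60.7 kcal/mol with zero-point energy: by -3.5 kcal/mol. -3.1 kcal/mol is the median correction over 325 of the class's steps, and -4.3 kcal/mol to -2.0 kcal/mol holds four in five of them; the step told here lies inside that range. The rule to carry over: electronic barrier less 3.1 kcal/mol gives the barrier with zero-point energy, within 1.2 kcal/mol for at least four in five counted steps. Applied here the rule yields 61.1 kcal/mol, the calculation 60.7 kcal/mol; that leaves 0.4 kcal/mol, which is inside the margin.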